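A: The forecaster saw the structures, the bonds that change, the level, the medium and what was asked, and it saw no number of the calculation. The reaction as drawn is `Fc1ccccc1-[c:9]1cc[c:3]([O:10][CH2:4][CH:2]=[CH2:5])[cH:6][cH:1]1>>Fc1ccccc1[C:9]1=[CH:1][C@H:6]([CH2:5][CH:2]=[CH2:4])[C:3](=[O:10])C=C1`.

B: What kind of step is that?

A: As drawn, from left to right, this step is a Claisen-type [3,3]-sigmatropic rearrangement of an allyl vinyl or allyl aryl ether, sulfide or amine.

B: Walk me through the drawing.

A: In the ether, O10 links the ring carbon C3 to C4, the near end of the allyl group. C2 is the middle allyl carbon and C5 is the far end. C6 stands next to C3 in the ring, and C9, which bears the fluorophenyl group, lies across the ring from C3.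

B: And what has to change?

A: C6-C5 forms and O10-C4 breaks. As drawn, C3-O10 rises to a double bond, C4-C2 rises to a double bond, C6-C3 drops to a single bond and C2-C5 drops to a single bond. The product is a ring ketone with a new allyl chain on C6, and C6 still holds a hydrogen.

B: Which atoms take part in the shape of the transition state?

A: O10, C4, C2, C5, C6 and C3 make a ring of six there, and they lie roughly as in the boat form of cyclohexane.

B: How did the forecaster reason toward a barrier?

A: The forecaster reasoned that the ring on O10 must lose its benzene bonding at the transition state, and it expected that loss to push the barrier up. The boat should add to the climb through eclipsing along the ring.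

B: And toward the geometry?

A: The forecaster pictured the carbon-oxygen bond as stretched and the new carbon-carbon bond as still long. It guessed a length for each of the two. It concluded that the transition state would be central.

B: Start with the height of the climb.

A: Unless something else is named, an energy here is an electronic energy at ωB97X-D/def2-TZVP on geometries from B3LYP-D3(BJ)/def2-SVP in the gas phase, and a barrier is counted from the minimum at the reactant end of the path. The calculation gives a 43.7 kcal/mol barrier in electronic energy above the minimum at the reactant end of the path at ωB97X-D/def2-TZVP//B3LYP-D3(BJ)/def2-SVP in the gas phase. The blind forecast of 37.0 kcal/mol for the barrier in electronic energy above the minimum at the reactant end of the path at ωB97X-D/def2-TZVP//B3LYP-D3(BJ)/def2-SVP in the gas phase was 6.7 kcal/mol too low.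

B: And the far end of the path?

A: The step comes with a 10.5 kcal/mol reaction energy in electronic energy between the minima at the two ends of the path at ωB97X-D/def2-TZVP//B3LYP-D3(BJ)/def2-SVP in the gas phase.

B: Now the new bond at the saddle point.

A: The closing bond ends with a C6-C5 distance of 1.57 Å at the product end of the path. The optimised saddle point has a C6-C5 distance of 2.28 Å at the transition state, and the forecast of 2.28 Å for C6-C5 was exactly right, which counts as a hit.

B: The ether bond?

A: The ether starts with an O10-C4 distance of 1.42 Å at the reactant end of the path. The computed structure then has an O10-C4 distance of 2.23 Å at the transition state. On this bond, the forecast of 1.98 Å for O10-C4 was 0.25 Å too short.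

B: What do the bonds themselves look like at that point?

A: The charges are IAO charges and the bond orders are of Wiberg's kind, in the IAO basis, at B3LYP-D3(BJ)/def2-SVP. The two bonds that form and break stand at a bond order of 0.33 for C6-C5 at the transition state and a bond order of 0.24 for O10-C4. Elsewhere in the six-atom ring there are a bond order of 1.48 for C3-O10, a bond order of 1.54 for C4-C2 and a bond order of 1.16 for C6-C3, along with a bond order of 1.42 for C2-C5. Beyond that ring the calculation has a bond order of 1.30 for C6-C1 and a bond order of 1.50 for C1-C9.

B: Where does the charge sit on the oxygen and on its allyl partner?

A: O10 has -0.33 e on O10 at the reactant end of the path and -0.46 e on O10 at the transition state. C4 has -0.04 e on C4 at the reactant end of the path and -0.16 e on C4 at the transition state.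

B: How far has each of the two main bonds come?

A: C6-C5 has made 35% of its change in bond order, and O10-C4 has made 75% of its change in bond order. At the transition state, O10-C4 is further along than C6-C5.

B: And along the path as a whole?

A: Along the path O10-C4 changes before C6-C5, and the path has a single stage. The calculation assigns a synchronicity of 0.64 at the transition state. The two forming and breaking bonds have made 55% of their change in bond order on average at the transition state, and the blind forecast that the transition state would be central holds: the transition state is central.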